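`COC(=O)O[C:11]1=[CH:3][CH:12]=[C:8](C)[CH2:6][CH2:13]1.[CH2:10]=[CH2:4]`

Take the six-membered ring in `COC(=O)O[C:11]1=[CH:3][CH:12]=[C:8](C)[CH2:6][CH2:13]1` and walk around it with me. C11 carries the oxygen of a methyl carbonate group, and C8 carries a methyl group. You will find two double bonds in the drawing, one between C11 and C3, the other between C12 and C8. Now look at what sits next to those two substituted carbons: C13 stands beside C11, C6 stands beside C8, and C13 and C6 are joined to each other. Both are methylene carbons, and each holds a named hydrogen, H13 on C13 and H6 on C6. Those two hydrogens are the ones to watch. The other partner is plain ethylene, with C10 and C4 as its two carbons and no substituent at all.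

Here is the whole step: `COC(=O)O[C:11]1=[CH:3][CH:12]=[C:8](C)[CH2:6][CH2:13]1.[CH2:10]=[CH2:4]>>COC(=O)O[c:11]1[cH:3][cH:12][c:8](C)[cH:6][cH:13]1.[CH3:10][CH3:4]`. The step drawn here, read from left to right, is a transfer of two hydrogens from a dihydroarene to an alkene, drawn as one step. Compare the two sides, atom by atom. H6 moves from C6 to C10, and H13 moves from C13 to C4. That means two bonds form, H6-C10 and H13-C4, and two break, H6-C6 and C13-H13. C10-C4 drops to a single bond, and you get ethane on the right, next to a ring with the methyl carbonate group and the methyl group still in their places.

For the walk along the path, unless something else is named, barriers are counted from the complex of the two partners and given in electronic energy, in the gas phase, at B3LYP-D3(BJ)/def2-SVP. For the bonds, bond orders are Wiberg bond orders in the IAO basis and charges are IAO charges.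

Watch H6 and H13, and the carbons on either side of them: once 7% of the stretch of the path in which the bonds change lies behind, the electronic energy at B3LYP-D3(BJ)/def2-SVP in the gas phase has come to 10.6 kcal/mol above the complex of the two partners; H6-C10 measures 1.93 Å (bond order 0.05), H13-C4 measures 1.93 Å (0.05), H6-C6 measures 1.10 Å (0.88), C13-H13 measures 1.11 Å (0.87). Where does the transition state lie? The transition state is reached at 53% of the stretch of the path in which the bonds change. How far have the four bonds come by then? The four forming and breaking bonds have made 42% of their change in bond order at the transition state, on average: by that measure (under 40% early, over 60% late) it is central; where it lies on the way, in per cent of the stretch, is another measure. And how high is the transition state? The calculation finds a 27.5 kcal/mol barrier above the complex of the two partners, in electronic energy at B3LYP-D3(BJ)/def2-SVP in the gas phase. Beside it stands a 37.1 kcal/mol barrier above the complex of the two partners, in electronic energy at ωB97M-V/def2-TZVP//B3LYP-D3(BJ)/def2-SVP in the gas phase.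

Do the bonds change together or one after the other? Along the path H6-C6 and C13-H13 change together, and along the path H13-C4 and H6-C10 change together. Which of the two breaking bonds has gone further at the transition state? At the transition state, H6-C6 and C13-H13 are about equally far along. And which of the two forming bonds? H6-C10 and H13-C4 are about equally far along at the transition state. Along the path the bonds change in one stage.

Now turn to C10 and C4, the carbons that take up H6 and H13: once 99% of the stretch of the path in which the bonds change lies behind, the electronic energy at B3LYP-D3(BJ)/def2-SVP in the gas phase has come to 18.2 kcal/mol below the complex of the two partners; H6-C10 measures 1.09 Å (bond order 0.92), H13-C4 measures 1.09 Å (0.91), H6-C6 measures 1.87 Å (0.05), C13-H13 measures 1.87 Å (0.05). The path goes on beyond the point at 99% of that stretch: the energy there is still 21.4 kcal/mol above the minimum at the product end of the path. For the step as a whole, the calculation gives a -39.6 kcal/mol reaction energy between the minima at the two ends of the path, in electronic energy at B3LYP-D3(BJ)/def2-SVP in the gas phase.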